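As drawn, a trimethylsilyl group sits on one alkyne carbon, a lone hydrogen on the other, a carbonyl oxygen on one ketene carbon and two hydrogens on the other: `O=[C:1]=[CH2:9].C[Si](C)(C)[C:3]#[CH:5]>>C[Si](C)(C)[C:3]1=[CH:5][C:1](=O)[CH2:9]1`.

The step drawn here, read from left to right, is a [2+2] cycloaddition of a ketene with an alkyne to a cyclobutenone.

The ketene `O=[C:1]=[CH2:9]` is a chain of three heavy atoms, oxygen, C1 and C9, joined by two cumulated double bonds. C1 carries the oxygen and C9 and has no further substituent. C9 is a methylene end with two hydrogens. The alkyne `C[Si](C)(C)[C:3]#[CH:5]` has a C5-C3 triple bond. C3 carries the trimethylsilyl group, whose silicon bears three methyl groups, and C5 is a terminal carbon with one hydrogen. Each partner therefore has one reacting end that bears hydrogen alone and one that bears a heavier substituent. Neither molecule carries a formal charge.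

Two bonds form between the partners. C9-C3 forms between the methylene end and the silyl-bearing carbon, and C1-C5 forms between the carbonyl carbon and the terminal alkyne carbon. The pairing as drawn therefore joins each hydrogen-bearing end to the substituted end of the other partner. Within the partners, C9-C1 drops to a single bond, and the C5-C3 triple bond drops to a double bond. Every atom of both molecules stands in the product, and no hydrogen changes place.

The product `C[Si](C)(C)[C:3]1=[CH:5][C:1](=O)[CH2:9]1` has one new four-membered carbon ring, closed through C1, C5, C3 and C9. In that ring C1 now bears the ketone oxygen, C3 the trimethylsilyl group, C5 its one hydrogen and C9 its two hydrogens, with the ring double bond between C3 and C5.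

Geometries from B3LYP-D3(BJ)/def2-SVP; on them electronic energies in the gas phase, barriers from the separated molecules. The barrier of this step: 20.3 kcal/mol at B3LYP-D3(BJ)/def2-SVP; 28.1 kcal/mol at ωB97M-V/def2-TZVP; the move, +7.8 kcal/mol. In its class, 51 steps computed alike, the same change comes to +6.7 kcal/mol in the median and to between +5.7 kcal/mol and +7.8 kcal/mol in eight of ten: this step lies at the upper edge of that span. What to allow for on a next step of this class computed alike: 1.1 kcal/mol around the barrier at B3LYP-D3(BJ)/def2-SVP with the class's median added, as in eight of ten or more of these steps. For this step the sum is 27.0 kcal/mol and the barrier at ωB97M-V/def2-TZVP 28.1 kcal/mol: 1.1 kcal/mol apart, within the allowance; without the median added the miss is 7.8 kcal/mol; this step is itself among the 51 steps counted.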